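How high is the barrier for this step? I start from the drawing. `[Pd+:1]([CH2:2][CH2:3]c1c(ccc(NC(c2cc3[nH]ncc3cc2)=O)c1)O)(<-[P:4](C)(C)C)<-[P:5](C)(C)C>>[PdH+:1]<-1(<-[CH:3](=[CH2:2]1)c1cc(NC(=O)c2cc3[nH]ncc3cc2)ccc1O)(<-[P:4](C)(C)C)<-[P:5](C)(C)C` The step is a beta-hydride elimination at cationic palladium. My numbers have one origin. The energies and structures rest on the neural network potential OrbMol v2. Now I read the metal. At the start Pd1 carries two trimethylphosphine ligands. The system carries a single positive charge in all, with no counterion. At the start H3 and C3 are held by Pd1 in an agostic contact that is not drawn. The ring on C3 carries a hydroxy group next to the attachment point, and an amide leads from that ring to an indazole. As drawn, Pd1-H3 forms, and C3-H3 breaks; C3 joins Pd1 as part of the bound alkene. On Pd1, C2 lies opposite P5 at the start and the former H3 opposite P4 at the end; rearranged forms were not computed. This is one step of the cycle, from a complex treated as formed.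

The forecaster saw a note on the starting form, the drawing and the kind of step, and no number. It read the start as an already held state, with the C3-H3 bond pre-stretched and leaning into an electron-hungry cationic metal, and it took the step for a slide of H3 onto Pd1 while C2 and C3 rotated into a side-on alkene, over a small barrier. It weighed the hydride opposite phosphine P4, a poor pairing of two strong donors, and the lost metal-carbon bond at C2 against the alkene's conjugation with the electron-rich hydroxyaryl ring, and it judged the end slightly uphill of the start. The same ring's donation, it reasoned, let C3 bear positive charge and helped the hydride move, while the bulk at C3 weakened the metal's hold on the alkene and the small trimethylphosphine ligands added little strain. With the product uphill, it placed the saddle late. It made Pd1-H3 almost a full hydride bond, only slightly longer than its final length, and C3-H3 substantially broken, well beyond the stretched agostic length, with residual contact.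

I check the bonds that move. Pd1-H3 is 1.58 Å at the saddle point and 1.56 Å in the product form. The guess for Pd1-H3 at the saddle, 1.60 Å, ended up 0.02 Å too long. C3-H3 is 1.17 Å in the reactant form and 1.69 Å at the saddle. The guess of 1.50 Å for C3-H3 at the saddle was 0.19 Å too short. I check the carbon frame on the metal. Pd1-C3 is 2.37 Å in the reactant form and 2.30 Å at the saddle. At the transition state Pd1-C2 is 2.15 Å; it is 2.02 Å in the reactant form and 2.36 Å in the product form. C2-C3 passes from 1.50 Å in the reactant form to 1.41 Å in the transition structure and to 1.36 Å in the product form. I check the phosphines. In the reactant form Pd1-P4 is 2.25 Å, at the transition state 2.34 Å, in the product form 2.39 Å. Pd1-P5 reads 2.30 Å at the saddle point, against 2.37 Å in the reactant form and 2.26 Å in the product form. At the saddle point the angle P5-Pd1-H3 is 84°, in the product form 73°. OrbMol v2 aims to copy ωB97M-V/def2-TZVPD, and a small network trained at that level on like steps corrected its electronic energies. I turn to the energies. Barriers start from the starting form, in gas-phase electronic energy. I read a barrier of 5.0 kcal/mol. The barrier rests on one starting conformer. On the barrier the forecaster named 4.5 kcal/mol, which is 0.5 kcal/mol too low. Counted from the start, the final form is 3.3 kcal/mol lower. For end minus start the guess came to 2.5 kcal/mol, 5.8 kcal/mol too high. Zero-point energy is not part of the electronic energies, while a hydrogen moves in this step.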